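Which bonds have to be made and broken in `C[C:4]#[N+:7][N-:1][C:9](c1cccnc1)=[O:3]>>C[c:4]1[n:7][n:1][c:9](-c2cccnc2)[o:3]1`? As drawn, from left to right, this step is a ring closure of an N-acyl nitrile imine to a 1,3,4-oxadiazole. You make one new bond, C4-O3, and three others change their order: N1-C9, C4-N7 and C9-O3. As drawn, none of them breaks outright.

What is the reactant? Read it from the left. A methyl group sits on C4, and C4 carries a triple bond to N7. N7 bears the formal positive charge and is bonded to N1, which bears the formal negative charge. N1 is bonded to C9, the carbonyl carbon, whose double bond goes to O3. C9 also carries a pyridine ring, a six-membered ring joined through a carbon, with one carbon between that point of attachment and the ring nitrogen. You therefore have an open chain of five atoms, C4, N7, N1, C9 and O3, and the two ends of that chain are the atoms of the new bond.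

What happens to each bond along the chain? O3 reaches across to C4, and C4-O3 forms. C9-O3 drops to a single bond. N1-C9 rises to a double bond. C4-N7 passes from the triple bond of the reactant to a double bond.

And what do you get? A neutral five-membered ring, in which O3 now bridges C4 and C9, with the methyl group still on C4 and the pyridine ring still on C9.

On geometries from B3LYP-D3(BJ)/def2-SVP throughout: electronic energies in the gas phase, with barriers from the reactant at its lowest located minimum. This step's barrier is 8.3 kcal/mol at M06-2X/def2-TZVP and 5.1 kcal/mol at ωB97M-V/def2-TZVP: it moves by -3.2 kcal/mol. That move has a median of -3.2 kcal/mol in its class (97 steps computed alike) and runs from -3.4 kcal/mol to -3.1 kcal/mol in eight of ten: this step lies inside that span. What to allow for on a next step of this class computed alike: 0.2 kcal/mol around the barrier at M06-2X/def2-TZVP with the class's median added, as in eight of ten or more of these steps. On this step itself 8.3 kcal/mol with the median added gives 5.1 kcal/mol, 0.0 kcal/mol from the 5.1 kcal/mol at ωB97M-V/def2-TZVP: within that allowance; taken as it is, the barrier at M06-2X/def2-TZVP misses that at ωB97M-V/def2-TZVP by 3.2 kcal/mol; this step is itself among the 97 steps counted.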